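What sits on the reacting atoms? The step is drawn as `C1CC1/[N:9]=[CH:1]/[CH:2]=[N+:4]=[N-:8]>>C1CC1[n:9]1[n:8][n:4][cH:2][cH:1]1`. N9 is an imine nitrogen and carries a cyclopropyl group. C1 is the imine carbon: it carries one hydrogen and joins N9 to C2. C2 carries one hydrogen as well and is the carbon end of a diazo group, which runs on through N4 to N8. N4 bears the formal plus charge and N8 the formal minus charge. The cyclopropyl group has a ring of three carbons, and that ring comes through the step as drawn, unchanged.

Which atoms have to meet? The chain holds five heavy atoms in a row: N9, C1, C2, N4, N8. Its two ends are N9 and N8. N9-N8 forms, so a ring closes. This is the one new bond of the step, and no bond breaks. Reactant and product hold the same atoms, and the whole change happens within one molecule.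

What becomes of the other bonds? The product is a triazole, a five-membered ring of three nitrogens and two carbons. Read round the ring, the atoms run N9, N8, N4, C2, C1 and back to N9. The cyclopropyl group stays on N9, and C1 and C2 each keep their hydrogen. C1-C2, a single bond as drawn in the reactant, gains double-bond character. N9-C1, a double bond as drawn in the reactant, drops to a single bond, and so does C2-N4. The formal charges on N4 and N8 are gone from the product as drawn.

How high is the pass between the open chain and the ring?

Each number in a solvent rests on single points at the gas-phase geometries, in electronic energy at B3LYP-D3(BJ)/def2-SVP, and is set against the gas phase; the barrier is counted from the minimum at the reactant end of the path; up to 0.5 kcal/mol counts as about the same. The calculation finds a barrier of 8.3 kcal/mol in the gas phase.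

In acetonitrile the conductor-like model raises the barrier by 0.5 kcal/mol and SMD lowers it by 0.2 kcal/mol: both count as about the same as in the gas phase. In toluene the conductor-like model raises the barrier by 0.3 kcal/mol and SMD lowers it by 0.6 kcal/mol: the first counts as about the same as in the gas phase. In the conductor-like model the barrier comes out about the same in acetonitrile and in toluene: 0.2 kcal/mol apart.

Charges are IAO charges. The labelled atoms are N9, C1, C2, N4 and N8, the five chain atoms as drawn, and at them N9-N8 forms, C1-C2 gains double-bond character, N9-C1 and C2-N4 each drop to a single bond and N4-N8 gives up bond order. The labelled atoms bear 0.25 e less charge, whatever its sign, at the transition state than at the reactant end of the path. In every 100 steps computed alike whose labelled atoms bear over 0.10 e less charge, signs aside, at the transition state, acetonitrile in the conductor-like model lowers the barrier in 31, raises it in 33 and leaves it about the same in 36: this step belongs to the 36 with about the same barrier; in SMD acetonitrile leaves this step's barrier about the same.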